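Start with what you can read off the drawing, the groups on and next to the reacting atoms: `C[N+:6](=[CH2:7])[N-:1]C(=O)C(F)(F)F.COC(=O)O[CH:3]=[CH2:8]>>COC(=O)O[C@H:3]1[CH2:7][N:6](C)[N:1](C(=O)C(F)(F)F)[CH2:8]1`. As drawn, from left to right, this step is a 1,3-dipolar cycloaddition of an azomethine imine to an alkene.

What do you find in the azomethine imine, `C[N+:6](=[CH2:7])[N-:1]C(=O)C(F)(F)F`? N6 carries a methyl group and a formal positive charge, and a double bond joins it to C7, a methylene carbon. Its neighbour N1 carries the formal negative charge and a trifluoroacetyl group, attached through the carbonyl carbon. And the alkene, `COC(=O)O[CH:3]=[CH2:8]`? C3 bears one hydrogen and the oxygen of a methoxycarbonyloxy group, while C8 is a methylene end of the double bond.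

What stands on the other side? The product, `COC(=O)O[C@H:3]1[CH2:7][N:6](C)[N:1](C(=O)C(F)(F)F)[CH2:8]1`, is one neutral molecule with a five-membered ring of three carbons and two adjacent nitrogens.

Which bonds are new, then? C7-C3 forms, joining the methylene carbon of the azomethine imine to the oxygen-bearing carbon of the alkene. N1-C8 forms, joining the acylated nitrogen to the methylene end of the alkene. And what is gone? Two of the drawn double bonds: C7-N6 drops to a single bond, and C3-C8 drops to a single bond.

What do you see at the reacting atoms in the product? Neither N6 nor N1 has a formal charge. N6 has three single bonds, one of them to the methyl carbon. C3 has four different neighbours, namely hydrogen, oxygen, C7 and C8, and the drawing gives it one defined configuration.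

Both levels are run on one set of geometries, from B3LYP-D3(BJ)/def2-SVP; each reaction energy is taken between the separate, relaxed molecules of the two sides; the energies are electronic, in the gas phase.

This step's reaction energy reads -37.8 kcal/mol at B3LYP/def2-SVP and -46.1 kcal/mol at B3LYP-D3(BJ)/def2-SVP, a shift of -8.3 kcal/mol.

Among the 494 steps counted for this class, the median shift is -8.6 kcal/mol, with eight of ten between -10.2 kcal/mol and -7.3 kcal/mol; this step, one of those counted, lies inside that span.

Given a further step of the class, take 8.6 kcal/mol off the value at B3LYP/def2-SVP, and the result estimates that step's reaction energy at B3LYP-D3(BJ)/def2-SVP, usually to within 1.6 kcal/mol, as far as that span reaches from the median; the margin tells how well the one level can stand in for the other in this class, not how accurate either is.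

Applied to this step, the rule turns -37.8 kcal/mol into -46.4 kcal/mol (less 8.6 kcal/mol), against -46.1 kcal/mol at B3LYP-D3(BJ)/def2-SVP; the two values lie 0.3 kcal/mol apart, inside the margin; if the 8.6 kcal/mol is left out, the gap comes to 8.3 kcal/mol.

How often such an estimate holds was counted on some computed cases of the class; for further cases it may hold less often.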